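`C[C:1]1=[C:5](c2cccc([N+](=O)[O-])c2)[CH2:2][O:3][S@@:4](=O)[CH2:8]1>>C[C:1]([C:5](c1cccc([N+](=O)[O-])c1)=[CH2:2])=[CH2:8].O=[S:4]=[O:3]`

`C[C:1]1=[C:5](c2c(F)c(F)c(F)c(F)c2F)[CH2:2][O:3][S@@:4](=O)[CH2:8]1>>C[C:1]([C:5](c1c(F)c(F)c(F)c(F)c1F)=[CH2:2])=[CH2:8].O=[S:4]=[O:3]`

The two reactions drawn here belong to one class: read from left to right, each is a retro-hetero-Diels-Alder loss of sulfur dioxide from a sultine to a diene.

The 3-nitrophenyl member and the pentafluorophenyl member share one core: a six-membered ring running C1, C5, C2, O3, S4, C8 and back to C1. C1 and C5 carry the ring's carbon-carbon double bond, C1 also carries a methyl group, and S4 carries one oxygen outside the ring besides its ring bond to O3. Both reactions make the same changes. C8-S4 breaks and C2-O3 breaks, which opens the ring at two places. The drawing shows no pair of separate atoms newly joined; the electrons are reshuffled along the atoms that stay linked. C8-C1 rises to a double bond, C5-C2 rises to a double bond, and C1-C5 drops to a single bond. O3-S4 rises to a double bond. The one group that differs is the aryl ring on C5: 3-nitrophenyl in the 3-nitrophenyl member, pentafluorophenyl in the pentafluorophenyl member. It sits directly on C5, an atom of the reacting ring, and C5 is the neighbour of C2, which loses its bond to O3. One product is sulfur dioxide, built from S4, O3 and the oxygen already on sulfur. The other is a diene with the carbon chain C8, C1, C5, C2, bare methylene ends at C8 and C2, the methyl group still on C1 and the aryl ring still on C5.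

Two barriers that lie 1.0 kcal/mol or less apart count as too close to call; one set of geometries, from the gas phase, serves both media; the two barriers have the same kind of zero: the reactant at its lowest located minimum; the kind of energy and the level stay the same throughout: electronic energy, at B3LYP-D3(BJ)/def2-SVP. The members are compared by their exo transition states, and the endo ones are left out.

In the gas phase the barrier is 21.1 kcal/mol for the 3-nitrophenyl member and 22.8 kcal/mol for the pentafluorophenyl member, a gap of 1.7 kcal/mol with the 3-nitrophenyl member as the lower.

The 3-nitrophenyl member comes to a barrier of 21.4 kcal/mol in a conductor-like polarizable continuum model of acetonitrile, the pentafluorophenyl member to one of 22.8 kcal/mol; between the two lies a gap of 1.4 kcal/mol, the 3-nitrophenyl member being the lower.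

Set against the gas phase, the conductor-like model of acetonitrile moves the 3-nitrophenyl member's barrier by +0.3 kcal/mol and the pentafluorophenyl member's by 0.0 kcal/mol: the gap (the pentafluorophenyl member's barrier less the 3-nitrophenyl member's) goes from +1.7 kcal/mol to +1.4 kcal/mol and so moves by 0.3 kcal/mol.

Over 240 counted pairs, made of 221 reactions of this class, the sizes of the moves have these medians: 0.5 kcal/mol for a barrier, 0.3 kcal/mol for a gap; for eight of ten gaps the move is 0.7 kcal/mol or less; among the 117 pairs with a called gap in the gas phase the order is the same in the conductor-like model of acetonitrile for 109, the other way round for none and too close to call for 8; this pair is among those counted.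

Where a further pair of the class comes in, the gap in the gas phase stands for the gap in the conductor-like model of acetonitrile, give or take 0.7 kcal/mol in eight cases of ten; against a gap's 0.3 kcal/mol, a barrier's own median move is 0.5 kcal/mol: more, but not twice as much; what is counted is what the change of medium does to a pair's gap, not the error of the continuum model.

This pair's gap moves by 0.3 kcal/mol, within the allowance of 0.7 kcal/mol; and the order stands: the lower barrier is the 3-nitrophenyl member's in the gas phase and in the conductor-like model of acetonitrile.

How often such an estimate holds was counted on some computed cases of the class; for further cases it may hold less often.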